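`C=[CH:8][C:9](C)(N[CH:1]=[O:7])[OH:6]`

C9 carries a methyl group, the hydroxyl oxygen O6, a vinyl group through its inner carbon C8, and a nitrogen; that nitrogen also bears the formyl group, with C1 as its carbon and O7 as its oxygen, in the reaction as drawn: `C=[CH:8][C:9](C)(N[CH:1]=[O:7])[OH:6]>>C=[CH:8][CH:1](N[C:9](C)=[O:6])[OH:7]`. The class of this step gathers steps that start from one molecule, drawn from two public data sets and recomputed at one level, in each of which, as here, a carbon-carbon bond forms, a hydrogen-oxygen bond forms, a carbon-carbon bond breaks, a hydrogen-oxygen bond breaks, a carbon-oxygen single bond becomes a double bond and a carbon-oxygen double bond becomes a single bond. In the steps of one class the same bonds change and the same ones share an atom; the members have at most 10 non-hydrogen atoms.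

The starting molecule is an open chain in which one nitrogen, bearing a single hydrogen, joins C9 to C1. C9 holds four groups and no hydrogen, while C1 holds one hydrogen beside its double bond to O7. H6 is bonded to O6, and O7 has no hydrogen as drawn. In the step, C9-C8 breaks and C1-C8 forms. O6-H6 breaks and O7-H6 forms. C9-O6 rises to a double bond, and C1-O7 drops to a single bond. At the saddle point the reacting atoms C1, C8, C9, O6, H6 and O7 form a ring of six atoms. In the product, C1 now bears the vinyl group and a hydroxyl group, and C9, with its methyl group, is now the carbonyl carbon of an acetyl group on the nitrogen.

Measured from the minimum at the reactant end of the path, the two barriers share one level, B3LYP-D3(BJ)/def2-SVP in the gas phase, which also gave geometries and harmonic frequencies; in this class one molecule passes through the saddle point. Zero-point energy is what a molecule's vibrations keep at absolute zero; a barrier takes in its change from starting point to saddle point. In electronic energy the barrier is 71.7 kcal/mol, with zero-point energy 69.2 kcal/mol: this step's correction comes to -2.5 kcal/mol. Counted over 162 of the class's steps, the correction has a median of -3.3 kcal/mol; the middle four fifths reach from -4.6 kcal/mol to -2.2 kcal/mol; the step told here lies inside that range. With only the electronic barrier of a further step in hand: take off 3.3 kcal/mol, keep 1.3 kcal/mol as margin; at least four of five counted steps lay inside. For this step the median correction gives 68.4 kcal/mol, the computed barrier 69.2 kcal/mol: a gap of 0.8 kcal/mol, inside the margin.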